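I read the drawing before any energy: `FC(F)(F)[C:7](=[CH2:2])[N-:6][N+:9]#[C:4]c1ccoc1>>FC(F)(F)[C:7]1=[N:6][N:9]=[C:4](c2ccoc2)[CH2:2]1`. C7 carries the trifluoromethyl group and is double-bonded to the methylene end C2. C7 also holds N6, which bears the negative formal charge. Next along the chain, N9 bears the positive formal charge and is triple-bonded to C4, and C4 carries a furan ring. The one new bond drawn is C4-C2, which closes a five-membered ring of C2, C7, N6, N9 and C4. In the product, C7-C2 drops to a single bond, C4-N9 drops to a double bond and N6-C7 rises to a double bond. The step drawn here, read from left to right, is a 1,5-electrocyclisation of an N-vinyl nitrile imine.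

What does that ring closure cost, what does it release, and how much does the answer depend on the level I pick? The level is B3LYP-D3(BJ)/def2-SVP in the gas phase, the energies are given in electronic energy and a barrier is counted from the reactant at its lowest located minimum, unless something else is named. The saddle point and the minima on both sides were optimised at this level, and every other level below is a single point on those geometries. The climb to the saddle point comes to a barrier of 18.2 kcal/mol in electronic energy above the reactant at its lowest located minimum at B3LYP-D3(BJ)/def2-SVP in the gas phase. For the step as a whole, the calculation gives a reaction energy of -37.1 kcal/mol in electronic energy between the reactant and the product, each at its lowest located minimum at B3LYP-D3(BJ)/def2-SVP in the gas phase.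

Now the single points, beginning with a pair that differs in basis set alone. The first of them yields a barrier of 17.6 kcal/mol in electronic energy above the reactant at its lowest located minimum at M06-2X/6-31G(d)//B3LYP-D3(BJ)/def2-SVP in the gas phase. It also yields a reaction energy of -45.6 kcal/mol in electronic energy between the reactant and the product, each at its lowest located minimum at M06-2X/6-31G(d)//B3LYP-D3(BJ)/def2-SVP in the gas phase. Set against B3LYP-D3(BJ)/def2-SVP, M06-2X/6-31G(d)//B3LYP-D3(BJ)/def2-SVP moves the barrier, counted from the reactant at its lowest located minimum, by 0.6 kcal/mol: the two values count as about the same; both barriers are in electronic energy in the gas phase.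

The second of the pair brings a barrier of 19.1 kcal/mol in electronic energy above the reactant at its lowest located minimum at M06-2X/def2-TZVP//B3LYP-D3(BJ)/def2-SVP in the gas phase. For the step it has a reaction energy of -42.0 kcal/mol in electronic energy between the reactant and the product, each at its lowest located minimum at M06-2X/def2-TZVP//B3LYP-D3(BJ)/def2-SVP in the gas phase. Set against B3LYP-D3(BJ)/def2-SVP, M06-2X/def2-TZVP//B3LYP-D3(BJ)/def2-SVP moves the barrier, counted from the reactant at its lowest located minimum, by 0.9 kcal/mol: the two values count as about the same; both barriers are in electronic energy in the gas phase.

The next level keeps the basis set of the optimisation. Its single point returns a barrier of 18.0 kcal/mol in electronic energy above the reactant at its lowest located minimum at PBE0-D3(BJ)/def2-SVP//B3LYP-D3(BJ)/def2-SVP in the gas phase. The ring closure comes out with a reaction energy of -41.9 kcal/mol in electronic energy between the reactant and the product, each at its lowest located minimum at PBE0-D3(BJ)/def2-SVP//B3LYP-D3(BJ)/def2-SVP in the gas phase. Set against B3LYP-D3(BJ)/def2-SVP, PBE0-D3(BJ)/def2-SVP//B3LYP-D3(BJ)/def2-SVP moves the barrier, counted from the reactant at its lowest located minimum, by 0.2 kcal/mol: the two values count as about the same; both barriers are in electronic energy in the gas phase.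

The last two levels share a basis set. The first of them gives a barrier of 17.1 kcal/mol in electronic energy above the reactant at its lowest located minimum at ωB97X-D/def2-TZVP//B3LYP-D3(BJ)/def2-SVP in the gas phase. Over the whole step it has a reaction energy of -45.1 kcal/mol in electronic energy between the reactant and the product, each at its lowest located minimum at ωB97X-D/def2-TZVP//B3LYP-D3(BJ)/def2-SVP in the gas phase. Set against B3LYP-D3(BJ)/def2-SVP, ωB97X-D/def2-TZVP//B3LYP-D3(BJ)/def2-SVP lowers the barrier, counted from the reactant at its lowest located minimum, by 1.1 kcal/mol; both barriers are in electronic energy in the gas phase.

The final single point supplies a barrier of 14.6 kcal/mol in electronic energy above the reactant at its lowest located minimum at ωB97M-V/def2-TZVP//B3LYP-D3(BJ)/def2-SVP in the gas phase. Its figure for the step is a reaction energy of -47.8 kcal/mol in electronic energy between the reactant and the product, each at its lowest located minimum at ωB97M-V/def2-TZVP//B3LYP-D3(BJ)/def2-SVP in the gas phase. Set against B3LYP-D3(BJ)/def2-SVP, ωB97M-V/def2-TZVP//B3LYP-D3(BJ)/def2-SVP lowers the barrier, counted from the reactant at its lowest located minimum, by 3.6 kcal/mol; both barriers are in electronic energy in the gas phase.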